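Start with what sits on the reacting atoms as drawn, and keep your eye on three of them, the two nitrogens and the carbon between them: `C[Si](C)(C)C/[N:6]=[CH:2]/[N:5](C)[C:8](C)=O>>C[Si](C)(C)C[N:6]([C:8](C)=O)/[CH:2]=[N:5]/C`. The step drawn here, read from left to right, is a 1,3-shift of an acyl group between the two nitrogens of an amidine.

What do you find on N5 in the reactant? You find three single bonds: one to a methyl group, one to C2, and one to C8, the carbonyl carbon of an acetyl group. C8 carries a methyl group of its own and a doubly bonded oxygen, and no bond to either of these changes. And N6? It has a double bond to C2 and a single bond to a methylene carbon, and that methylene carbon carries a trimethylsilyl group. N6 bears no acyl group in the reactant. C2 stands between the two nitrogens and carries one hydrogen, which stays on it.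

How many molecules are drawn? One stands on each side of the arrow, the two are isomers, and neither holds a ring. Which bonds change? Four of them, among four labelled atoms. C8-N6 forms and C8-N5 breaks: one new bond and one lost, both at the carbonyl carbon. In the same step N5-C2 rises to a double bond and C2-N6 drops to a single bond. The trimethylsilyl group and the methyl group on N5 take no part in these changes.

What is new in the product? N6 now bears the acetyl group, next to its methylene carbon and its single bond to C2, while N5 keeps its methyl group and has a double bond to C2.

B3LYP-D3(BJ)/def2-SVP, gas phase, for energies, geometries and harmonic frequencies alike; in this class one molecule passes through the saddle point, and both barriers count from the reactant at its lowest located minimum. Added here is the change in zero-point energy, the energy that a molecule's vibrations keep even at absolute zero. The barrier goes from 37.6 kcal/mol in electronic energy to 36.2 kcal/mol with zero-point energy: by -1.4 kcal/mol. 59 reactions counted for the class: a median correction of -1.7 kcal/mol, four in five between -2.0 kcal/mol and -1.4 kcal/mol. For a further reaction of the class: its electronic barrier less 1.7 kcal/mol, margin 0.3 kcal/mol: enough in at least four of five counted reactions. 37.6 kcal/mol less 1.7 kcal/mol leaves 35.9 kcal/mol; computed: 36.2 kcal/mol; the gap, 0.3 kcal/mol, lies inside the margin.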